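`[Rh+2:6]<-1<-2<-3<-4(<-[n:1]5c(-c6c(ccc[cH:3]6)OCC(C)C)nc(O)c(c5)-c5n[nH]nn5)(<-[cH]5[cH]1[cH]2[cH]3[cH-]54)[O:4]C(=[O:5])C`

Look first at the organic partner: a pyrimidine held to rhodium through its ring nitrogen N1. The carbon beside N1 carries an aryl ring, with an isobutoxy group on one ortho carbon and H3 on the other, C3. A hydroxy group and a tetrazole ring sit further round the pyrimidine. Here is the step: `[Rh+2:6]<-1<-2<-3<-4(<-[n:1]5c(-c6c(ccc[cH:3]6)OCC(C)C)nc(O)c(c5)-c5n[nH]nn5)(<-[cH]5[cH]1[cH]2[cH]3[cH-]54)[O:4]C(=[O:5])C>>[Rh+2:6]<-1<-2<-3<-4<-5(<-[O:4]=C([OH:5])C)(<-[cH]6[cH]1[cH-]2[cH]4[cH]63)[c:3]1cccc(c1-c1nc(c(-c2n[nH]nn2)c[n:1]51)O)OCC(C)C`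

What happens here? As drawn, the step is a metalation of an aromatic carbon by rhodium, with the proton passed to a bound carboxylate. As drawn, Rh6-C3 and H3-O5 form, and C3-H3 breaks. What else sits on the metal? In the starting complex Rh6 bears cyclopentadienyl and acetate. At the start C3 touches Rh6, although the drawing gives no bond. Behind both energies and geometries stands the neural network potential OrbMol v2. The system is a cation with one charge, treated without a counterion. Just this step of the cycle was computed.

The forecaster saw the kind of step, the drawing and a short note on the start, and no number. It took the bare cyclopentadienyl rhodium cation to be more electrophilic and less crowded than a permethylated analogue, with N1 anchoring the aryl ring and O5 left free to reach H3. Since C3 already touched Rh6, it reasoned that much of the cost of opening the acetate and bringing the ortho carbon-hydrogen bond to the metal had been paid, leaving mainly a proton shuttle within an agostic-like complex and a modest barrier. The main penalty, it thought, was twisting the biaryl link towards planarity as the metallacycle closed, and the isobutoxy group resisted this only mildly, facing the unbound ring nitrogen rather than the metal. It treated the hydroxy and tetrazole groups as remote, trimming the donor strength of the pyrimidine only slightly. It pictured a saddle point fairly late in metal-carbon bonding, with the hydrogen between C3 and O5. For the final form it weighed a strong metal-aryl bond and a neutral acetic acid held through O4 against the lost rhodium-acetate ionic bond, and called the step nearly thermoneutral, slightly downhill.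

Now turn to the calculation, and follow the new metal bond first. Rh6-C3 goes from 2.56 Å at the start to 2.20 Å at the saddle and to 2.02 Å at the end. The guess for Rh6-C3 at the saddle, 2.16 Å, came out 0.04 Å too short. What of the bond that breaks? At the start C3-H3 is 1.08 Å, at the saddle point 1.29 Å. For C3-H3 at the saddle the forecast was 1.36 Å, 0.07 Å too long. And where does the proton land? H3-O5 goes from 1.39 Å at the saddle to 0.98 Å at the end. How is the saddle point arranged? The angle C3-H3-O5 is 165° in the transition structure, and the angle N1-Rh6-C3 is 77° at the saddle and 79° at the end. The angle O4-Rh6-C3 measures 103° in the transition structure, and Rh6-O4 comes to 2.06 Å in the transition state, against 2.02 Å at the start and 2.14 Å at the end.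

OrbMol v2 aims to copy ωB97M-V/def2-TZVPD; a small network taught at that level on like steps corrected the electronic energies. Zero-point energy is left out of the electronic energies, while a hydrogen moves in this step. What does the climb cost you? Barriers count from the starting form, as gas-phase electronic energy. The computation finds a barrier that comes to 5.6 kcal/mol. The barrier is that of one initial conformer. On the barrier the forecaster said 9.5 kcal/mol, which is 3.9 kcal/mol too high. Opening the carboxylate chelate comes before this step and is not in the barrier. And where does the step finish? Counted from the start, the final form is 15.3 kcal/mol lower. The forecast of -2.5 kcal/mol for the end minus the start proved 12.8 kcal/mol too high. The same profile carries a barrier of 20.9 kcal/mol for the way back.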